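Which groups sit on the reacting atoms? Drawn out, the trifluoromethyl reaction is `FC(F)(F)[CH:10]=[CH2:6].C1CC1[C:9](=[O:7])[O:1][OH:5]>>FC(F)(F)[C@@H:10]1[CH2:6][O:5]1.C1CC1[C:9]([OH:7])=[O:1]`. The trifluoromethyl group sits on C10, one of the two alkene carbons that gain a bond to O5. C6, at the other end of the double bond, carries two hydrogens. In the hydrogen member a hydrogen stands on C10 in place of the group, and the alkene is `[CH2:6]=[CH2:10]`. The peracid `[O:7]=[C:9]([O:1][OH:5])C1CC1` is the same in both reactions, with its cyclopropane ring on C9. In each reaction C6-O5, C10-O5 and H5-O7 form, while O5-H5 and O5-O1 break.

What should the group do to the barrier? Working from the structures alone, the forecaster pictured the alkene pushing its pi electrons into the weak oxygen-oxygen bond. The forecaster reasoned that the barrier would hang chiefly on how electron-rich the double bond was. The forecaster argued that the trifluoromethyl group would pull electron density out of that bond by induction and would give none back. The forecaster expected the hydrogen member to have the lower barrier, and it guessed a figure for the gap.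

Energies from here on use the setting, unless another is named: electronic energy, ωB97M-V/def2-TZVP//B3LYP-D3(BJ)/def2-SVP, the gas phase, with a barrier measured from the separated molecules. The blind forecast that the hydrogen member would have the lower barrier holds: the barrier in electronic energy above the separated molecules at ωB97M-V/def2-TZVP//B3LYP-D3(BJ)/def2-SVP in the gas phase for the trifluoromethyl member, 30.8 kcal/mol, is higher than that for the hydrogen member, 26.3 kcal/mol. In the calculation, the barrier in electronic energy above the separated molecules at ωB97M-V/def2-TZVP//B3LYP-D3(BJ)/def2-SVP in the gas phase of the trifluoromethyl member lies 4.5 kcal/mol above that of the hydrogen member. On the size of that gap, the blind forecast of 4.0 kcal/mol for the gap by which the hydrogen member would lie below the other, both barriers taken in electronic energy above the separated molecules at ωB97M-V/def2-TZVP//B3LYP-D3(BJ)/def2-SVP in the gas phase, came out 0.5 kcal/mol too small, which counts as a hit.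

What happens at the atom that carries the group? In the optimised structures, C10-O5 at the transition state of the hydrogen member, 2.03 Å, is longer than that bond at the transition state of the trifluoromethyl member, 1.86 Å. At the other alkene carbon, C6-O5 at the transition state of the trifluoromethyl member, 2.15 Å, is longer than that bond at the transition state of the hydrogen member, 2.03 Å. The hydrogen member has its own balance between these two bonds: C6-O5 at the transition state of the hydrogen member, 2.03 Å, and C10-O5, 2.03 Å, are about the same. Bond orders are Wiberg bond orders in the IAO basis, at B3LYP-D3(BJ)/def2-SVP. In those terms, at the transition state of the hydrogen member, C6-O5 and C10-O5 are about equally far along.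

Where is H5 at this point? Its new bond to O7 comes next, and H5-O7 at the transition state of the trifluoromethyl member, 1.51 Å, is shorter than that bond at the transition state of the hydrogen member, 1.57 Å. At the transition state of the trifluoromethyl member, H5-O7 is less advanced than C10-O5, and at the transition state of the hydrogen member, H5-O7 is less advanced than C10-O5.

And the oxygen-oxygen bond that has to go? At the transition state of the trifluoromethyl member, O5-O1 is further along than H5-O7, and at the transition state of the hydrogen member, H5-O7 is less advanced than O5-O1. Across the pair, the two members are about the same in the O5-H5 distance, the O5-O1 distance, the mean share of their change in bond order that the several forming and breaking bonds have made and the synchronicity, all at the transition state. On the place of the saddle point along the path, the transition state is early in both members.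

Where does the step end? The products are `FC(F)(F)[C@@H]1CO1` and `O=C(O)C1CC1` for the trifluoromethyl member, with `C1CO1` in place of the first for the hydrogen member. The reaction energy in electronic energy between the separate, relaxed molecules of the two sides at ωB97M-V/def2-TZVP//B3LYP-D3(BJ)/def2-SVP in the gas phase for the hydrogen member, -47.8 kcal/mol, and that for the trifluoromethyl member, -47.9 kcal/mol, are about the same.

Does the C6-O5 distance at the transition state go along with the barrier here?

In this pair the lower barrier in electronic energy above the separated molecules at ωB97M-V/def2-TZVP//B3LYP-D3(BJ)/def2-SVP in the gas phase goes with the shorter C6-O5 distance at the transition state.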